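`N[O:4][C:2](=[O:1])/[CH:5]=[CH:9]/N`

Notes to self on the bond changes. C9-O4 forms and C2-O4 breaks, and that is the whole skeleton change: the aminooxy group leaves the carbonyl carbon C2 and ends up on C9, the alkene carbon that already carries the amino group. The reactant is `N[O:4][C:2](=[O:1])/[CH:5]=[CH:9]/N` and the product is `N[O:4][CH:9](N)[CH:5]=[C:2]=[O:1]`. As drawn, C5-C9 drops to a single bond and C2-C5 rises to a double bond, so C5, C2 and O1 end up as a cumulated unit in the product, with C9 now bearing both the amino group and O4.

At the saddle point the reacting atoms form a ring of four atoms: O4, C2, C5 and C9. O4 stays attached to its own nitrogen throughout. The saddle point and the minima on both sides were optimised at B3LYP-D3(BJ)/def2-SVP; the other levels are single points on those geometries.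

Questions to keep in mind. How high is the climb for O4 to migrate across this four-membered arrangement? How much does that number move when the level changes?

Convention for the energies: what follows is electronic energy at B3LYP-D3(BJ)/def2-SVP in the gas phase wherever nothing else is named, with each barrier counted from the minimum at the reactant end of the path.

Shifts come ahead of the absolute values. Going to the Minnesota level, the calculation gives this result: in electronic energy in the gas phase, the change from B3LYP-D3(BJ)/def2-SVP to M06-2X/def2-TZVP//B3LYP-D3(BJ)/def2-SVP raises the barrier, counted from the minimum at the reactant end of the path, by 3.1 kcal/mol. Going to the range-separated level, the calculation finds that in electronic energy in the gas phase, the change from B3LYP-D3(BJ)/def2-SVP to ωB97M-V/def2-TZVP//B3LYP-D3(BJ)/def2-SVP moves the barrier, counted from the minimum at the reactant end of the path, by 0.0 kcal/mol, which counts as about the same.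

Now the barriers themselves, in the same order of levels. According to the calculations, the barrier in electronic energy above the minimum at the reactant end of the path in the gas phase, always with the saddle point and the minima on both sides as optimised at B3LYP-D3(BJ)/def2-SVP, comes to 45.9 kcal/mol at B3LYP-D3(BJ)/def2-SVP, 49.0 kcal/mol at M06-2X/def2-TZVP and 46.0 kcal/mol at ωB97M-V/def2-TZVP.

What does the product cost relative to the reactant? At the geometry's own level the calculation gives a reaction energy in electronic energy between the minima at the two ends of the path at B3LYP-D3(BJ)/def2-SVP in the gas phase that comes to 29.8 kcal/mol. Next, the calculation gives a reaction energy in electronic energy between the minima at the two ends of the path at M06-2X/def2-TZVP//B3LYP-D3(BJ)/def2-SVP in the gas phase that comes to 25.9 kcal/mol. For the remaining level the calculation gives a reaction energy in electronic energy between the minima at the two ends of the path at ωB97M-V/def2-TZVP//B3LYP-D3(BJ)/def2-SVP in the gas phase that comes to 25.7 kcal/mol.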